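`CO[C:5]([C:9](=[OH+])[C:7](Cl)=[CH2:1])=[CH2:8]`

Let us stand at the board and read the drawing, group by group. The carbon chain runs C1, C7, C9, C5, C8. In the middle sits C9, which carries a protonated carbonyl oxygen, and the formal positive charge stands on that oxygen. C9 is joined by single bonds to its two neighbours, C5 and C7. C5 bears a methoxy group and is double-bonded to the methylene carbon C8. C7 bears a chlorine and is double-bonded to the methylene carbon C1. So each flank of C9 holds a carbon-carbon double bond, and the outer carbons of those double bonds are the two ends of the chain.

Here is the reaction as drawn: `CO[C:5]([C:9](=[OH+])[C:7](Cl)=[CH2:1])=[CH2:8]>>CO[C:5]1=[C:9](O)[C+:7](Cl)[CH2:1][CH2:8]1`.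

The step drawn here, read from left to right, is a Nazarov cyclisation.

Now we read across the arrow. C1-C8 forms, and the drawing shows this as the one new bond. C1-C7 drops to a single bond, C5-C8 drops to a single bond, and C5-C9 rises to a double bond. The product as drawn holds a five-membered ring, and every member of that ring is carbon. The chlorine stays on C7 and the methoxy group stays on C5. On the right-hand side, C9 carries a hydroxyl group, and the formal positive charge stands on C7, the carbon with the chlorine.

That is what the drawing offers, and the rest belongs to the path. We need our terms on the board for that. What follows is electronic energy at B3LYP-D3(BJ)/def2-SVP in the gas phase wherever nothing else is named, with each barrier counted from the minimum at the reactant end of the path. Bond orders are Wiberg bond orders in the IAO basis and charges are IAO charges.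

We put our finger on C1 and C8, the two chain ends. At 2% of the stretch of the path in which the bonds change the electronic energy at B3LYP-D3(BJ)/def2-SVP in the gas phase is 2.9 kcal/mol above the minimum at the reactant end of the path, with C1-C8 at 2.79 Å (bond order 0.12).

The path runs in one stage.

Where does the transition state lie on this stretch? The transition state comes at 34% of the stretch of the path in which the bonds change.

How far has the bond change come at that saddle point? Judged by how far the bond change has come at the transition state, 28% (under 40% early, over 60% late), the transition state is early; the per cent of the stretch says where it lies on the way, which is another measure.

How high is the climb from the reactant end? The calculation finds a barrier in electronic energy above the minimum at the reactant end of the path at B3LYP-D3(BJ)/def2-SVP in the gas phase that comes to 7.3 kcal/mol. Beside it stands a barrier in electronic energy above the minimum at the reactant end of the path at ωB97M-V/def2-TZVP//B3LYP-D3(BJ)/def2-SVP in the gas phase that comes to 8.5 kcal/mol.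

We go back to C1 and C8, the pair that closes the ring. At 49% of the stretch of the path in which the bonds change the electronic energy at B3LYP-D3(BJ)/def2-SVP in the gas phase is 4.9 kcal/mol above the minimum at the reactant end of the path, with C1-C8 at 2.23 Å (bond order 0.51).

The point at 49% of that stretch is not the path's end: its energy stands 42.9 kcal/mol above the minimum at the product end of the path. The step as drawn has a -38.0 kcal/mol reaction energy in electronic energy between the minima at the two ends of the path at B3LYP-D3(BJ)/def2-SVP in the gas phase.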